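A: Take `[O:2]=[CH:1][CH2:8][SiH3:4]>>[O:2]([CH:1]=[CH2:8])[SiH3:4]`: Si4-O2 has to form and Si4-C8 has to break.

B: Which atoms stand where at each end?

A: On the left, Si4 is bonded to C8, and C1 carries a double bond to O2. On the right, Si4 is bonded to O2, and C1 carries a double bond to C8. In the drawing, C8-C1 rises to a double bond and C1-O2 drops to a single bond.

B: How do you class the step?

A: The step drawn here, read from left to right, is a 1,3-shift of a silyl group from carbon to oxygen.

B: Where do the structures come from?

A: The saddle point and the minima on both sides were optimised at B3LYP-D3(BJ)/def2-SVP. Every other level here is a single point on those geometries.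

B: Then two questions are open. How high is the saddle point, and how far does that number differ from level to level?

A: What follows is electronic energy at B3LYP-D3(BJ)/def2-SVP in the gas phase wherever nothing else is named, with each barrier counted from the reactant at its lowest located minimum. The calculation finds a barrier in electronic energy above the reactant at its lowest located minimum at B3LYP-D3(BJ)/def2-SVP in the gas phase that comes to 33.2 kcal/mol.

B: And the single points, beginning with M06-2X/6-31G(d)?

A: Here the saddle point has a barrier in electronic energy above the reactant at its lowest located minimum at M06-2X/6-31G(d)//B3LYP-D3(BJ)/def2-SVP in the gas phase that comes to 31.8 kcal/mol.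

B: Next, ωB97X-D/def2-SVP?

A: That single point yields a barrier in electronic energy above the reactant at its lowest located minimum at ωB97X-D/def2-SVP//B3LYP-D3(BJ)/def2-SVP in the gas phase that comes to 34.5 kcal/mol.

B: And ωB97X-D/def2-TZVP, with its other basis set?

A: There we have a barrier in electronic energy above the reactant at its lowest located minimum at ωB97X-D/def2-TZVP//B3LYP-D3(BJ)/def2-SVP in the gas phase that comes to 32.7 kcal/mol.

B: What about the two ends of the step?

A: The level of the geometry puts a -7.5 kcal/mol reaction energy in electronic energy between the separate, relaxed molecules of the two sides at B3LYP-D3(BJ)/def2-SVP in the gas phase between them. The single points give, in turn, a -8.7 kcal/mol reaction energy in electronic energy between the separate, relaxed molecules of the two sides at M06-2X/6-31G(d)//B3LYP-D3(BJ)/def2-SVP in the gas phase and a -5.3 kcal/mol reaction energy in electronic energy between the separate, relaxed molecules of the two sides at ωB97X-D/def2-SVP//B3LYP-D3(BJ)/def2-SVP in the gas phase. The last of them comes out as a -7.8 kcal/mol reaction energy in electronic energy between the separate, relaxed molecules of the two sides at ωB97X-D/def2-TZVP//B3LYP-D3(BJ)/def2-SVP in the gas phase.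

B: Now set each barrier against the level of the geometry, in the same order of levels.

A: Going from B3LYP-D3(BJ)/def2-SVP to M06-2X/6-31G(d)//B3LYP-D3(BJ)/def2-SVP, in electronic energy in the gas phase, lowers the barrier, counted from the reactant at its lowest located minimum, by 1.4 kcal/mol.

B: The next one?

A: Going from B3LYP-D3(BJ)/def2-SVP to ωB97X-D/def2-SVP//B3LYP-D3(BJ)/def2-SVP, in electronic energy in the gas phase, raises the barrier, counted from the reactant at its lowest located minimum, by 1.3 kcal/mol.

B: And the last one?

A: Going from B3LYP-D3(BJ)/def2-SVP to ωB97X-D/def2-TZVP//B3LYP-D3(BJ)/def2-SVP, in electronic energy in the gas phase, moves the barrier, counted from the reactant at its lowest located minimum, by 0.5 kcal/mol, which counts as about the same.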